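`C1CC(/[CH:1]=[CH:2]/[O:5][CH2:7][C:6]#[CH:9])C1`

The structures as drawn put a cyclobutyl ring on C1, one end of a carbon-carbon double bond. C2, the other end, carries the ether oxygen O5, and O5 is joined to the methylene carbon C7. C7 bears the alkyne, whose inner carbon is C6 and whose terminal carbon is C9. Beside this chain, C2, C7 and C9 carry only hydrogen. The step is drawn as `C1CC(/[CH:1]=[CH:2]/[O:5][CH2:7][C:6]#[CH:9])C1>>C1CC([C@H:1]([CH:9]=[C:6]=[CH2:7])[CH:2]=[O:5])C1`. Read across the arrow, C1-C9 forms and O5-C7 breaks, while C2-O5 rises to a double bond, C1-C2 drops to a single bond, C6-C9 drops to a double bond and C7-C6 rises to a double bond. In the product C2 is an aldehyde carbon, C1 is a new stereocentre that keeps the cyclobutyl ring, and C9, C6 and C7 make up an allene. The six atoms C1, C2, O5, C7, C6 and C9 form the ring of the transition state.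

The step drawn here, read from left to right, is a propargyl Claisen-type [3,3]-sigmatropic rearrangement to an allene.

The forecaster judged the cyclobutyl ring a plain alkyl substituent that would neither lower the barrier much nor block the path. The forecaster reasoned that nothing on the alkyne or on the oxygen-bearing carbon would polarize the transition state. It reasoned that the linear alkyne would have to bend toward the allene geometry. The forecaster expected a driving force from trading a carbon-oxygen single bond and a carbon-carbon double bond for a carbon-oxygen double bond and a new carbon-carbon single bond. The cumulated allene was thought to temper that driving force.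

How high is the climb? Energies are given in electronic energy at ωB97M-V/def2-TZVP//B3LYP-D3(BJ)/def2-SVP in the gas phase, unless something else is named, and a barrier is counted from the reactant at its lowest located minimum. For the saddle point the calculation has a barrier in electronic energy above the reactant at its lowest located minimum at ωB97M-V/def2-TZVP//B3LYP-D3(BJ)/def2-SVP in the gas phase that comes to 31.3 kcal/mol. The blind forecast of 31.0 kcal/mol for the barrier in electronic energy above the reactant at its lowest located minimum at ωB97M-V/def2-TZVP//B3LYP-D3(BJ)/def2-SVP in the gas phase lies 0.3 kcal/mol under the calculated value and counts as a hit.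

Zero-point energy enters next, with a barrier in electronic energy with zero-point energy above the reactant at its lowest located minimum at ωB97M-V/def2-TZVP//B3LYP-D3(BJ)/def2-SVP in the gas phase that comes to 29.4 kcal/mol. Enthalpy brings a barrier in enthalpy above the reactant at its lowest located minimum at ωB97M-V/def2-TZVP//B3LYP-D3(BJ)/def2-SVP in the gas phase that comes to 29.1 kcal/mol. The harmonic treatment then yields a barrier in free energy (harmonic, 1 atm) above the reactant at its lowest located minimum at ωB97M-V/def2-TZVP//B3LYP-D3(BJ)/def2-SVP in the gas phase that comes to 30.3 kcal/mol. Handling the low modes after Grimme yields a barrier in free energy (low modes after Grimme, 1 atm) above the reactant at its lowest located minimum at ωB97M-V/def2-TZVP//B3LYP-D3(BJ)/def2-SVP in the gas phase that comes to 30.0 kcal/mol.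

The standard state of a free energy says at which pressure of a gas, or at which concentration of a dissolved species, that free energy is counted. Referred to the molar standard state, the harmonic treatment has a barrier in free energy (harmonic, 1 M) above the reactant at its lowest located minimum at ωB97M-V/def2-TZVP//B3LYP-D3(BJ)/def2-SVP in the gas phase that comes to 30.3 kcal/mol. The same standard state with Grimme's low modes has a barrier in free energy (low modes after Grimme, 1 M) above the reactant at its lowest located minimum at ωB97M-V/def2-TZVP//B3LYP-D3(BJ)/def2-SVP in the gas phase that comes to 30.0 kcal/mol.

A single molecule reacts here, so no complex of two partners enters the count. The count can start instead from the minimum at the reactant end of the path, and from that zero the calculation has a barrier in electronic energy above the minimum at the reactant end of the path at ωB97M-V/def2-TZVP//B3LYP-D3(BJ)/def2-SVP in the gas phase that comes to 30.1 kcal/mol.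

Where does the step lead? The blind forecast of -13.0 kcal/mol for the reaction energy in electronic energy between the separate, relaxed molecules of the two sides at ωB97M-V/def2-TZVP//B3LYP-D3(BJ)/def2-SVP in the gas phase lies 9.2 kcal/mol over the calculated value. The step has a -23.0 kcal/mol reaction energy in electronic energy between the minima at the two ends of the path at ωB97M-V/def2-TZVP//B3LYP-D3(BJ)/def2-SVP in the gas phase. It also shows a -22.2 kcal/mol reaction energy in electronic energy between the separate, relaxed molecules of the two sides at ωB97M-V/def2-TZVP//B3LYP-D3(BJ)/def2-SVP in the gas phase. It further carries a -24.1 kcal/mol reaction energy in electronic energy between the minima at the two ends of the path at B3LYP-D3(BJ)/def2-SVP in the gas phase.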